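`[CH2:4]1[CH2:1][CH:7]([n:3]2c(-c3ccc(C(F)(F)F)cc3)cc(n2)CN2CCC(OC)CC2)[CH2:2][CH2:5][CH2:6]1`

A pyrazole carries the cyclohexane ring through the bond N3-C7, and the carbon beside N3 bears a phenyl ring with a trifluoromethyl group at its far para position. The other nitrogen of the pyrazole, next to N3, carries no substituent, and the remaining substituted carbon holds a methylene linker to the nitrogen of a piperidine, whose opposite ring carbon bears a methoxy group. The whole molecule is `[CH2:4]1[CH2:1][CH:7]([n:3]2c(-c3ccc(C(F)(F)F)cc3)cc(n2)CN2CCC(OC)CC2)[CH2:2][CH2:5][CH2:6]1`. No bond forms or breaks, and start and end are drawn alike. The moving part is the ring C7-C2-C5-C6-C4-C1, closed by the bond C1-C7, with C6 opposite C7. The step is a cyclohexane ring leaving its chair. N3 on C7 is axial in the starting chair. The origin of geometries and energies is the neural network potential OrbMol v2. The path starts from this chair, which need not be the lower one.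

The forecaster began from unsubstituted cyclohexane, taking its crest and its twist-boat as reference points that the substituent would shift. This chair was judged to be raised relative to the other one, as the pyrazole on C7 pressed against the axial hydrogens on C4 and C5. The aryl group beside N3 was thought to add to the trouble by limiting how the pyrazole could rotate away from those hydrogens. Leaving the chair was expected to carry N3 outward to a pseudo-equatorial position and relieve these contacts. The twist-boat was expected to keep most of that relief and therefore to lie below its reference point. The barrier was expected to fall by less, as the crest still carried eclipsing torsions around its flattened portion and only partly released the substituent. The methoxypiperidine arm and the trifluoromethyl group were set aside as remote, with at most small dispersion effects.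

In the calculation, the two minima are a chair and a twist-boat. In the chair the ring's puckering amplitude is 0.55 Å, at the saddle point 0.58 Å, in the twist-boat 0.78 Å. Gas-phase electronic energy is meant, counted from the first minimum. This step carries a barrier of 10.2 kcal/mol. The path began from a single starting conformer. The second minimum sits 4.7 kcal/mol above the first. The profile also gives 5.5 kcal/mol for the reverse step. The potential aims to copy ωB97M-V/def2-TZVPD. The guess of 9.5 kcal/mol for the barrier turned out 0.7 kcal/mol too low. The guess for the end minus the start, 4.5 kcal/mol, ended up 0.2 kcal/mol too low. Other ways out of this chair, and the other chair, were not computed.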